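Let us start with what is drawn. The reactant `Nc1cc([NH2:7])[nH:1]c1` is a five-membered ring holding one nitrogen, N1, which carries the hydrogen H1. The ring carbon next to N1 bears an amino group whose nitrogen is N7, and a second amino group sits on the other side of the ring. In the product `Nc1c[c-]([NH3+:7])[n:1]c1` the hydrogen stands on N7, which is now drawn with a positive charge, while the carbon that holds it is drawn with a negative one. Two bonds change. N1-H1 breaks. N7-H1 forms. N1, the ring carbon, N7 and H1 make up a ring of four atoms at the transition state.

What would one expect from this drawing alone? The forecaster reasoned that the hydrogen would have to bridge two nitrogens held apart by a single carbon, so that both partial bonds should be bent and weak. It reasoned further that a product with separated charges and no surrounding medium should be costly to reach, and from both points it expected a costly climb. The forecaster argued that such a climb should put the transition state close to the product side. The forecaster pictured the bond from the ring nitrogen to the hydrogen as the one that would change before the new bond to the amino nitrogen. It also expected one smooth passage over one saddle.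

Now we walk the path. Two conventions before any value goes on the board: the bond orders are of Wiberg's kind, in the IAO basis and the charges are IAO charges. And for the energies, unless something else is named, an energy here is an electronic energy at B3LYP-D3(BJ)/def2-SVP in the gas phase, and a barrier is counted from the minimum at the reactant end of the path.

We go to the top of the profile and look at where H1 stands between its two nitrogens: at 52% of the stretch of the path in which the bonds change the electronic energy at B3LYP-D3(BJ)/def2-SVP in the gas phase is 52.0 kcal/mol above the minimum at the reactant end of the path, with N7-H1 at 1.28 Å (bond order 0.48), N1-H1 at 1.41 Å (0.39). Where on the path is the saddle? The calculation says that the transition state lies at 52% of the stretch of the path in which the bonds change. On its position: the blind forecast that the transition state would be late does not hold: judged by how far the bond changes have come, the transition state is central.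

Which of the two bonds has come how far at that place? According to the calculation, N1-H1 and N7-H1 are about equally far along at the transition state. The midpoints of the two changes can be placed as well: N1-H1 is half changed at 46% of the stretch of the path in which the bonds change, and N7-H1 is half changed at 48% of that stretch. On the sequence: the blind forecast that N1-H1 would change before N7-H1 along the path stays open: the calculation does not settle it.

Next we follow H1 toward the product end and ask what remains of its tie to N1 and what energy the molecule holds there. The calculation finds that at 96% of the stretch of the path in which the bonds change the electronic energy at B3LYP-D3(BJ)/def2-SVP in the gas phase is 42.9 kcal/mol above the minimum at the reactant end of the path, with N7-H1 at 1.06 Å (bond order 0.79), N1-H1 at 1.93 Å (0.08). On the shape of the profile: the blind forecast that the path would run in one stage holds: the path has a single stage.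

That leaves the height of the climb. The calculation gives a 52.0 kcal/mol barrier in electronic energy above the minimum at the reactant end of the path at B3LYP-D3(BJ)/def2-SVP in the gas phase. With the energy taken again on the same geometries, it gives a 53.0 kcal/mol barrier in electronic energy above the minimum at the reactant end of the path at ωB97M-V/def2-TZVP//B3LYP-D3(BJ)/def2-SVP in the gas phase. On the height: the blind forecast of 46.0 kcal/mol for the barrier in electronic energy above the minimum at the reactant end of the path at B3LYP-D3(BJ)/def2-SVP in the gas phase came out 6.0 kcal/mol too low.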